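Which bonds have to break and which have to form in `O=[S@@:5]1[CH2:8][CH:2]=[CH:6][C@H:1](c2ncco2)[O:9]1>>O=[S:5]=[O:9].c1coc(/[CH:1]=[CH:6]/[CH:2]=[CH2:8])n1`?

As drawn, from left to right, this step is a retro-hetero-Diels-Alder loss of sulfur dioxide from a sultine to a diene.

Two bonds break, C8-S5 and C1-O9. The new double bonds stand between atoms that are joined by single bonds in the sultine: C8-C2 rises to a double bond, C6-C1 rises to a double bond, and O9-S5 rises to a double bond. C2-C6 drops to a single bond.

The sultine is a six-membered ring of S5, C8, C2, C6, C1 and O9. S5 carries an oxygen outside the ring by a double bond, and it is bonded to the methylene carbon C8 and to O9. C1 carries one hydrogen and an oxazole ring, attached through the ring carbon that lies between the nitrogen and the oxygen of the oxazole. S5 and C1 are both drawn as stereocentres.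

On the product side stand two separate molecules. One is sulfur dioxide, in which S5 holds O9 and its outer oxygen, each by a double bond. The other is an open-chain diene, with the atoms C8, C2, C6 and C1 in a row, C8 as a methylene end and the oxazole ring on C1 at the other end. Its C6-C1 double bond is drawn trans.

Both levels are run on one set of geometries, from B3LYP-D3(BJ)/def2-SVP; a reaction energy is the difference between the separate, relaxed molecules of the two sides; the comparison is of electronic energies in the gas phase. This step's reaction energy reads -2.5 kcal/mol at B3LYP/def2-SVP and 5.6 kcal/mol at B3LYP-D3(BJ)/def2-SVP; the shift is +8.1 kcal/mol; the reaction energy's sign turns between the two levels. For this class (326 counted steps), the median shift is +7.7 kcal/mol, with eight of ten between +6.0 kcal/mol and +8.9 kcal/mol; this step, one of those counted, lies inside that span. Given a further step of the class, the reaction energy at B3LYP-D3(BJ)/def2-SVP is estimated as the one at B3LYP/def2-SVP plus 7.7 kcal/mol; the margin is 1.7 kcal/mol, as far as that span reaches from the median; such a margin covers the move from one level to the other and says nothing of the error left at the second. Worked on this step, -2.5 kcal/mol plus 7.7 kcal/mol makes 5.2 kcal/mol; the calculation at B3LYP-D3(BJ)/def2-SVP has 5.6 kcal/mol; 0.4 kcal/mol apart, inside the margin.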